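`[CH2:6]=[S+:9][O-:1].c1cc(C[C:4]#[CH:7])co1`

I start with the ring of five atoms in which the bonds change: C6, S9, O1, C7 and C4. The step as drawn is `[CH2:6]=[S+:9][O-:1].c1cc(C[C:4]#[CH:7])co1>>c1cc(C[C:4]2=[CH:7][O:1][S:9][CH2:6]2)co1`. As drawn, from left to right, this step is a 1,3-dipolar cycloaddition of a sulfine (a thiocarbonyl oxide) to an alkyne. Partner A is `[CH2:6]=[S+:9][O-:1]`, which bears O1, C6 and S9, and partner B is `[CH:7]#[C:4]Cc1ccoc1`, which bears C4 and C7.

I read the drawing. Two bonds must form: C6-C4 and O1-C7. C6-S9 drops to a single bond. C4-C7 is triple on the left and double on the right. Now the neighbours. C4 carries a methylene link to the furan ring. C7 carries one hydrogen. C6 carries two hydrogens. S9 is bonded to C6 and to O1 on both sides of the arrow.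

That leaves me with questions. How long are the new bonds at the saddle point? How far has each one come? Which partner gives electrons? How high is the climb, and where does it end?

I take the lengths now. The saddle point shows 2.16 Å for C6-C4 and 2.21 Å for O1-C7 at the transition state. I set beside them C6-C4 measuring 1.51 Å at the product end of the path and O1-C7 measuring 1.35 Å.

Next, progress. By bond order is meant the Wiberg bond order in the IAO basis, by charge the IAO charge, at B3LYP-D3(BJ)/def2-SVP. Along the path the bonds change in one stage. C6-C4 has made 36% of its change in bond order at the transition state, and O1-C7 has made 27% of its change in bond order. The two forming bonds have made 32% of their change in bond order on average. The transition state is early. For the old bonds at that point I find C6-S9 with a bond order of 1.37 at the transition state and C4-C7 with a bond order of 2.48.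

I turn to the electrons. Partner B has given up 0.06 e of charge at the transition state, and partner A has taken up 0.06 e of charge at the transition state.

I am ready for the energy. The level is PBE0-D3(BJ)/def2-TZVP//B3LYP-D3(BJ)/def2-SVP in the gas phase, the energies are given in electronic energy and a barrier is counted from the complex of the two partners, unless something else is named. The calculation gives a 23.2 kcal/mol barrier at PBE0-D3(BJ)/def2-TZVP//B3LYP-D3(BJ)/def2-SVP in the gas phase, in electronic energy, above the complex of the two partners. I close the step with a -51.3 kcal/mol reaction energy at PBE0-D3(BJ)/def2-TZVP//B3LYP-D3(BJ)/def2-SVP in the gas phase, in electronic energy, between the minima at the two ends of the path. With the geometries unchanged, a better level, ωB97M-V/def2-TZVP, gives this step a barrier of 27.7 kcal/mol and a reaction energy of -47.3 kcal/mol.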